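Given `CC(=O)[CH:1]=[N+:9]=[N-:3].CC(=O)[C:6]#[CH:5]>>CC(=O)[C@@H:1]1[N:9]=[N:3][C:6](C(C)=O)=[CH:5]1`, which bonds change between which atoms, and what barrier does the calculation give for this step?

The ring of atoms in which the bonds change has five members at the saddle point: C1, N9, N3, C6 and C5, in that sequence around the ring. As drawn, from left to right, this step is a 1,3-dipolar cycloaddition of a diazo compound to an alkyne.

The diazo compound is `CC(=O)[CH:1]=[N+:9]=[N-:3]`. Its three reacting atoms are C1, N9 and N3, joined in a chain. C1 carries one hydrogen and an acetyl group and is drawn with a double bond to N9. N9 carries the formal positive charge and is drawn with a double bond to N3, and N3, at the end of the chain, carries the formal negative charge. The alkyne is `[CH:5]#[C:6]C(C)=O`. Its triple bond joins C5 and C6. C5 is the terminal carbon and carries one hydrogen, and C6 carries the other acetyl group.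

The two molecules are joined at both ends of the chain: C1 to C5 and N3 to C6. Two new bonds form, C1-C5 and N3-C6. C1-N9 drops to a single bond. C5-C6 drops to a double bond.

The product `CC(=O)[C:6]1=[CH:5][C@H:1](C(C)=O)[N:9]=[N:3]1` holds a new ring, closed by these two bonds. C1 now bears four single bonds, to its hydrogen, its acetyl group, N9 and C5, and is drawn as a stereocentre. N9 and N3 carry no formal charge.

Counted from the separated molecules; in this class two molecules meet at the saddle point; all at B3LYP-D3(BJ)/def2-SVP in the gas phase, the geometries and harmonic frequencies too. The energy that vibrations keep at absolute zero, the zero-point energy, differs between starting point and saddle point: that difference is added. The barrier goes from 9.6 kcal/mol in electronic energy to 10.5 kcal/mol with zero-point energy: by +0.9 kcal/mol. 227 reactions of the class are counted: their median correction is +0.8 kcal/mol, and four of five run from +0.5 kcal/mol to +1.2 kcal/mol. For a further reaction of the class: its electronic barrier plus 0.8 kcal/mol, margin 0.4 kcal/mol: enough in at least four of five counted reactions. This reaction's own sum, 10.4 kcal/mol, misses the computed 10.5 kcal/mol by 0.1 kcal/mol: inside the margin.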